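`CC[CH:1]=[N+:5]=[N-:6].C1CC[C:8](=[S:7])CC1`

What does an acetyl group on C1, in place of an ethyl group, do to the barrier and the transition state of this step?

The ring of five reacting atoms can be read off the ethyl member, `CC[CH:1]=[N+:5]=[N-:6].C1CC[C:8](=[S:7])CC1>>CC[C@@H:1]1[N:5]=[N:6][C:8]2(CCCCC2)[S:7]1`: C1, N5 and N6 come from the diazo partner, `CC[CH:1]=[N+:5]=[N-:6]`, and S7 and C8 from the thione, `[S:7]=[C:8]1CCCCC1`. Two bonds form, C1-S7 and N6-C8. S7-C8 drops to a single bond, and C1-N5 drops to a single bond. C8 stays in its six-membered carbon ring throughout. The acetyl member, `CC(=O)[CH:1]=[N+:5]=[N-:6].C1CC[C:8](=[S:7])CC1>>CC(=O)[C@H:1]1[N:5]=[N:6][C:8]2(CCCCC2)[S:7]1`, is drawn with the same reacting atoms, and its diazo partner is `CC(=O)C=[N+]=[N-]`.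

The one change stands on C1, an atom that gains a bond. The ethyl group joins C1 through a methylene carbon, the acetyl group through a carbonyl carbon. N6 lies two bonds from C1, by way of N5. How high is the barrier in each member? What happens at the new bond on C1, and what happens at the other new bond, across the ring? Where does each member end?

For the energies, the setting, unless another is named: electronic energy, ωB97M-V/def2-TZVP//B3LYP-D3(BJ)/def2-SVP, the gas phase, with a barrier measured from the separated molecules. In the calculation, from the ethyl member to the acetyl member the barrier in electronic energy above the separated molecules at ωB97M-V/def2-TZVP//B3LYP-D3(BJ)/def2-SVP in the gas phase goes up by 3.1 kcal/mol, from 7.1 kcal/mol to 10.2 kcal/mol.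

Now the transition states. Where bond orders come in, by bond order is meant the Wiberg bond order in the IAO basis, at B3LYP-D3(BJ)/def2-SVP. The optimised structure of the ethyl member has lengths of 2.49 Å for C1-S7 and 2.26 Å for N6-C8 at the transition state of the ethyl member, and that of the acetyl member has lengths of 2.46 Å for C1-S7 and 2.12 Å for N6-C8 at the transition state of the acetyl member. The bond on the substituted carbon comes up for inspection here, and the calculation finds that the two members are about the same in the C1-S7 distance and the synchronicity, all at the transition state. The next bond to ask about is the one between N6 and C8, across the ring from the varied group. For this bond, N6-C8 at the transition state of the ethyl member, 2.26 Å, is longer than that bond at the transition state of the acetyl member, 2.12 Å.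

How far have the new bonds come? The mean share of their change in bond order that the two forming bonds have made at the transition state of the ethyl member, 30%, is smaller than that at the transition state of the acetyl member, 36%. Within the ethyl member, C1-S7 and N6-C8 are about equally far along at the transition state of the ethyl member. Within the acetyl member, N6-C8 and C1-S7 are about equally far along at the transition state of the acetyl member. On the path as a whole, the transition state is early in both members.

The step ends at the closed ring, and for this end point the reaction energy in electronic energy between the separate, relaxed molecules of the two sides at ωB97M-V/def2-TZVP//B3LYP-D3(BJ)/def2-SVP in the gas phase for the acetyl member, -27.4 kcal/mol, is higher than that for the ethyl member, -39.7 kcal/mol. With the method used for the geometries, the barrier in electronic energy above the separated molecules at B3LYP-D3(BJ)/def2-SVP in the gas phase for the acetyl member, 5.5 kcal/mol, is higher than that for the ethyl member, 4.1 kcal/mol.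

Does the N6-C8 distance at the transition state go along with the barrier here?

In this pair the lower barrier in electronic energy above the separated molecules at ωB97M-V/def2-TZVP//B3LYP-D3(BJ)/def2-SVP in the gas phase goes with the longer N6-C8 distance at the transition state.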